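A: What height does the saddle point reach in `CN(C)C(=O)[CH2:9][C:7](C)(C)[N+:5](=[O:1])[O-:4]>>CN(C)C(=O)[CH:9]=[C:7](C)C.[N:5](=[O:1])[OH:4]`?

B: Start with the drawing. What is bonded to what on the left?

A: C9 carries H9 and the carbonyl carbon of the dimethylamide group. C7 is bonded to C9, carries two methyl groups and holds N5 of the nitro group. O4 is one of the two oxygens on N5.

B: And on the right?

A: Two molecules stand there. One has the dimethylamide group on C9, with a double bond between C9 and C7. The other holds N5, O1, O4 and H9, with the former H9 bonded to O4.

A: The step drawn here, read from left to right, is a five-centre loss of nitrous acid from a nitroalkane.

B: Name the changes.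

A: H9-O4 forms. H9-C9 breaks and C7-N5 breaks. C9-C7 rises to a double bond. I propose to track H9 on its way from C9 to O4, and N5 on its way off C7.

B: Is there a resting point between these changes, or do they share one passage? Which motion carries the molecule across the saddle? What happens to the charge on N5?

A: Take the path. The path has a single stage.

B: What do the bonds look like at the top?

A: The path opens with H9-C9 at 1.09 Å at the reactant end of the path and C7-N5 at 1.55 Å. The saddle point shows 1.25 Å for H9-O4 and 1.38 Å for H9-C9 and 2.22 Å for C7-N5 at the transition state.

B: How far has each bond come?

A: Bond orders are Wiberg bond orders in the IAO basis and charges are IAO charges, at B3LYP-D3(BJ)/def2-SVP. C7-N5 has covered 72% of the way to its product bond order at the transition state, H9-C9 has covered 60% of the way to its product bond order and H9-O4 has covered 55% of the way to its product bond order. On average the three forming and breaking bonds stand at 62% of their change in bond order, and the transition state is late.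

B: What remains of the two breaking bonds there?

A: The bond order of H9-C9 at the transition state, 0.40, is larger than that of C7-N5, 0.23.

B: And the motion of H9?

A: Along the path H9-C9 and H9-O4 change together. The saddle point has a single imaginary frequency of 1449i cm-1. Of the stretching of the three forming and breaking bonds in the imaginary mode, H9-C9 makes up 52%. Of the stretching of the three forming and breaking bonds in the imaginary mode, C7-N5 makes up 0%.

B: Now the charges, on N5 and on the travelling hydrogen.

A: The molecule starts with N5 with a charge of 0.55 e at the reactant end of the path and H9 with a charge of 0.13 e. The saddle point comes with N5 with a charge of 0.29 e at the transition state and H9 with a charge of 0.28 e.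

B: Back to my colleague's opening question, then. How high is it?

A: Energies are given in electronic energy at ωB97M-V/def2-TZVP//B3LYP-D3(BJ)/def2-SVP in the gas phase and a barrier is counted from the reactant at its lowest located minimum, unless something else is named. The calculation gives a barrier of 43.6 kcal/mol in electronic energy above the reactant at its lowest located minimum at ωB97M-V/def2-TZVP//B3LYP-D3(BJ)/def2-SVP in the gas phase.

B: Does a solvent model move that figure?

A: The barrier, counted from the reactant at its lowest located minimum, moves by 0.0 kcal/mol on the way from the gas phase into the SMD (solvation model based on density) continuum model of acetonitrile, at B3LYP-D3(BJ)/def2-SVP, in electronic energy: the two values count as about the same.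

B: Where does the step end?

A: The step closes with a 21.4 kcal/mol reaction energy in electronic energy between the separate, relaxed molecules of the two sides at ωB97M-V/def2-TZVP//B3LYP-D3(BJ)/def2-SVP in the gas phase.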